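`C[Si](C)(C)C[C:6]1=[CH:5][C:1](=O)[C@H:3]1C#N`

A cyano group and a hydrogen sit on C3, a trimethylsilylmethyl group sits on C6, C5 carries a hydrogen, and C1 is the carbonyl carbon bonded to both C3 and C5: `C[Si](C)(C)C[C:6]1=[CH:5][C:1](=O)[C@H:3]1C#N>>C[Si](C)(C)C/[C:6]([CH:5]=[C:1]=O)=[CH:3]\C#N`. The step drawn here, read from left to right, is an electrocyclic ring opening of a cyclobutenone to a vinylketene.

The left-hand molecule is a ketone built on a four-membered ring that holds one carbon-carbon double bond. In that ring, C6 is double bonded to C5, and C3 is the one saturated carbon, a stereocentre as drawn. C1-C3 breaks, and the ring is gone. The right-hand molecule is an open chain. C5-C6 drops to a single bond. C6-C3 rises to a double bond, which carries the cyano group at its C3 end and the silylmethyl group at its C6 end, both on the same side as drawn. C1-C5 rises to a double bond, and C1 now stands between C5 and the oxygen, with a double bond to each: that unit is the ketene, attached to C6 through C5. C3 is no longer a stereocentre, and its three neighbours are a hydrogen, the cyano carbon and C6.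

All energies are electronic energies in the gas phase; each reaction energy is taken between the minima at the two ends of the path; the geometries come from B3LYP-D3(BJ)/def2-SVP and stay the same at both levels. This step's reaction energy reads -6.5 kcal/mol at B3LYP-D3(BJ)/def2-SVP and -8.8 kcal/mol at B3LYP-D3(BJ)/def2-TZVP; that is a shift of -2.3 kcal/mol. Among the 127 steps counted for this class, the median shift is -1.7 kcal/mol and eight of ten fall between -2.2 kcal/mol and -1.0 kcal/mol; this step is among those counted and lies under that span. With a further step of this class in hand, its reaction energy at B3LYP-D3(BJ)/def2-SVP less 1.7 kcal/mol stands for the one at B3LYP-D3(BJ)/def2-TZVP, with a margin of 0.7 kcal/mol, that span's farthest reach from its median; what the margin covers is the shift's spread among the counted steps, not the error of either level. Applied to this step, the rule turns -6.5 kcal/mol into -8.2 kcal/mol (less 1.7 kcal/mol); at B3LYP-D3(BJ)/def2-TZVP the calculation gives -8.8 kcal/mol; the difference, 0.6 kcal/mol, is inside the margin; since the margin is the span's longer side, a step beyond the end nearer the median can still lie inside it.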